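Student: When people quote "the barrier" of this step, which number do they actually mean?

Tutor: Start with the bonds to be made and broken in `CC(=O)[CH:6]=[N+:7]=[N-:4].C[C:5](Oc1ccccc1)=[CH2:8]>>CC(=O)[C@@H:6]1[N:7]=[N:4][C@@:5](C)(Oc2ccccc2)[CH2:8]1`. Two new bonds form, C6-C8 and N4-C5. No bond breaks outright. C6-N7 drops to a single bond, and C8-C5 drops to a single bond. Five atoms, C6, N7, N4, C5 and C8, end up in one ring, with the methyl and phenoxy groups on C5 and the acetyl group on C6.

The step drawn here, read from left to right, is a 1,3-dipolar cycloaddition of a diazo compound to an alkene.

At the transition state the reacting atoms form a ring of five atoms, and the carbonyl group on C6 is s-trans. Two questions are open from here. How high does that saddle point stand above the two starting molecules? And how many different heights can one saddle point carry, once we change the kind of energy we count?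

Unless something else is named, an energy here is an electronic energy at ωB97M-V/def2-TZVP on geometries from B3LYP-D3(BJ)/def2-SVP in the gas phase and a barrier is counted from the separated molecules. On that footing the calculation places the step at a 23.0 kcal/mol barrier above the separated molecules, in electronic energy at ωB97M-V/def2-TZVP//B3LYP-D3(BJ)/def2-SVP in the gas phase.

That is the bare electronic energy, so let us go on from it one kind at a time. Zero-point energy is the vibrational energy that a molecule keeps even in its lowest state. Counting it, the step has a 24.0 kcal/mol barrier above the separated molecules, in electronic energy with zero-point energy at ωB97M-V/def2-TZVP//B3LYP-D3(BJ)/def2-SVP in the gas phase.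

Enthalpy is the next kind, and there the computed figure is a 23.5 kcal/mol barrier above the separated molecules, in enthalpy at ωB97M-V/def2-TZVP//B3LYP-D3(BJ)/def2-SVP in the gas phase. At the geometry method the comparison reads like this: going from electronic energy to enthalpy at B3LYP-D3(BJ)/def2-SVP in the gas phase moves the barrier, counted from the separated molecules, by 0.5 kcal/mol: the two values count as about the same.

Now free energy, where the step shows a 37.2 kcal/mol barrier above the separated molecules, in free energy (harmonic, 1 atm) at ωB97M-V/def2-TZVP//B3LYP-D3(BJ)/def2-SVP in the gas phase. Again at the geometry method, going from electronic energy to free energy (harmonic, 1 atm) at B3LYP-D3(BJ)/def2-SVP in the gas phase raises the barrier, counted from the separated molecules, by 14.2 kcal/mol.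

Give the low modes their own treatment, and the saddle point carries a 38.0 kcal/mol barrier above the separated molecules, in free energy (low modes after Grimme, 1 atm) at ωB97M-V/def2-TZVP//B3LYP-D3(BJ)/def2-SVP in the gas phase.

The standard state comes last among the kinds. With the harmonic treatment the step has a 35.3 kcal/mol barrier above the separated molecules, in free energy (harmonic, 1 M) at ωB97M-V/def2-TZVP//B3LYP-D3(BJ)/def2-SVP in the gas phase. With the low-mode treatment it has a 36.1 kcal/mol barrier above the separated molecules, in free energy (low modes after Grimme, 1 M) at ωB97M-V/def2-TZVP//B3LYP-D3(BJ)/def2-SVP in the gas phase.

Where does the step lead, then, once the ring is closed?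

The path has a reaction energy that comes to -26.7 kcal/mol between the minima at the two ends of the path, in electronic energy at ωB97M-V/def2-TZVP//B3LYP-D3(BJ)/def2-SVP in the gas phase.

It also has a reaction energy that comes to -18.6 kcal/mol between the minima at the two ends of the path, in electronic energy at B3LYP-D3(BJ)/def2-SVP in the gas phase.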